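What does the step `[H]/N=C\[N+:7](C)=[C-:2]\[H].C[CH3:9]>>[H]/N=C\[N:7](C)[CH2:2][CH2:9]C` do at its reacting atoms, and what barrier does it have?

In `[H]/[C-:2]=[N+:7](C)/C=N\[H]` the carbon C2 carries one hydrogen and a formal negative charge, and it is doubly bonded to N7, which carries the formal positive charge, a methyl group and a carbon that is itself doubly bonded to a nitrogen bearing one hydrogen; the other molecule, ethane, `C[CH3:9]`, offers C9, a carbon with three hydrogens, H9 among them, and a methyl group as its neighbour. The steps classed with this one are steps that start from two molecules, taken from a public data set and computed anew; they share one pattern of bonds with it: a carbon-carbon bond forms, a carbon-hydrogen bond forms, a carbon-hydrogen bond breaks and a carbon-nitrogen double bond becomes a single bond. The class takes in which changing bonds share an atom and leaves out all else in a structure; in size the members go up to 10 non-hydrogen atoms.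

In this step the carbon-carbon bond that forms is C2-C9, and the carbon-hydrogen bond that forms is C2-H9. The carbon-hydrogen bond that breaks is C9-H9, so H9 ends up on C2. Both new bonds stand on C2, the atom with the formal negative charge. C2-N7 drops to a single bond. At the saddle point C2, C9 and H9 form a ring of three atoms, and N7 lies outside it. The product `[H]/N=C\[N:7](C)[CH2:2][CH2:9]C` is neutral. C2 in it is a methylene carbon with two hydrogens, one of them H9, and C9 is a methylene carbon joined to C2 and to the methyl group of the former ethane. These three carbons make up a new propyl group on N7.

The two barriers told here count from the separated molecules; in this class two molecules meet at the saddle point; all at B3LYP-D3(BJ)/def2-SVP, geometries and harmonic frequencies too, as ideal gases at 298.15 K and 1 atm each. To reach a free energy of activation the electronic barrier is corrected for zero-point energy, for thermal enthalpy and, through minus the temperature times its change, for entropy. This step has an electronic barrier of 14.9 kcal/mol; in free energy it stands at 23.3 kcal/mol: a correction of +8.4 kcal/mol. By itself the entropy term is +9.4 kcal/mol: two molecules that moved freely are one unit at the saddle point, and that motion is now vibration. The class is counted over 38 steps: their median correction is +9.3 kcal/mol, and four in five of them fall between +7.8 kcal/mol and +10.6 kcal/mol; the step told here lies inside that range. Adding 9.3 kcal/mol to the electronic barrier of each of these steps gave the one in free energy to within 1.5 kcal/mol in at least four cases in five: the margin to keep. 14.9 kcal/mol plus 9.3 kcal/mol makes 24.2 kcal/mol; computed: 23.3 kcal/mol; the gap, 0.9 kcal/mol, lies inside the margin. On the same geometries the more reliable ωB97M-V/def2-TZVP gives this step an electronic barrier of 23.2 kcal/mol.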